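In `CCC[C:10]1=[C:1](C#N)[C:6](=[O:9])[C:8](=[O:3])[O:5]1>>CCC[C:10]([C:1](C#N)=[C:6]=[O:9])=[O:5].[C-:8]#[O+:3]` a propyl group sits on C10, and in `CC(C)O[C:10]1=[C:1](C#N)[C:6](=[O:9])[C:8](=[O:3])[O:5]1>>CC(C)O[C:10]([C:1](C#N)=[C:6]=[O:9])=[O:5].[C-:8]#[O+:3]` an isopropoxy group sits on the same carbon. Nothing else differs. C10 is bonded to the ring oxygen O5 and doubly bonded to C1, and C1 carries a cyano group. As drawn, two bonds break, O5-C8 and C8-C6, and C8 leaves with O3 as carbon monoxide. O5-C10 rises to a double bond, C1-C10 drops to a single bond, C6-C1 rises to a double bond, and C8-O3 rises to a triple bond. The product is a ketene with a ketone carbonyl at C10 in the propyl member and an ester carbonyl at C10 in the isopropoxy member. The varied group therefore stands on an atom next to O5, one end of a breaking bond, and C10 itself belongs to neither breaking bond.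

What should this group do to the barrier? The forecaster pictured C10 turning electron poor as O5-C8 stretched. It reasoned that a lone-pair donor on C10 would stabilise that development, and that an alkoxy group would be a far better donor than an alkyl group. The forecaster argued that the ester carbonyl would be especially well stabilised, and that the transition state would be lowered along with it. The forecaster expected the isopropoxy member to have the lower barrier, and it guessed the size of the gap.

The setting, unless another is named: electronic energy, ωB97M-V/def2-TZVP//B3LYP-D3(BJ)/def2-SVP, the gas phase, with a barrier measured from the reactant at its lowest located minimum. The blind forecast that the isopropoxy member would have the lower barrier holds: the barrier in electronic energy above the reactant at its lowest located minimum at ωB97M-V/def2-TZVP//B3LYP-D3(BJ)/def2-SVP in the gas phase for the isopropoxy member, 18.9 kcal/mol, is lower than that for the propyl member, 27.0 kcal/mol. As for the margin, the blind forecast of 4.0 kcal/mol for the gap by which the isopropoxy member would lie below the other, both barriers taken in electronic energy above the reactant at its lowest located minimum at ωB97M-V/def2-TZVP//B3LYP-D3(BJ)/def2-SVP in the gas phase, came out 4.1 kcal/mol too small. In the calculation, the barrier in electronic energy above the reactant at its lowest located minimum at ωB97M-V/def2-TZVP//B3LYP-D3(BJ)/def2-SVP in the gas phase of the isopropoxy member lies 8.1 kcal/mol below that of the propyl member.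

By bond order is meant the Wiberg bond order in the IAO basis, at B3LYP-D3(BJ)/def2-SVP. With that measure, how far has each breaking bond come at the two transition states? The group sits next to O5, and the question starts at that atom. For O5-C8, the share of its change in bond order that O5-C8 has made at the transition state of the propyl member, 82%, and that at the transition state of the isopropoxy member, 79%, are about the same. Then comes C8-C6, the second bond to the departing carbon: the share of its change in bond order that C8-C6 has made at the transition state of the isopropoxy member, 58%, is smaller than that at the transition state of the propyl member, 68%. Within the isopropoxy member, at the transition state of the isopropoxy member, C8-C6 is less advanced than O5-C8.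

What do the two bonds show as a pair? The mean share of their change in bond order that the two breaking bonds have made at the transition state of the isopropoxy member, 69%, is smaller than that at the transition state of the propyl member, 75%. The transition state is late in both members.

How evenly do they change? The synchronicity at the transition state of the isopropoxy member, 0.84, is smaller than that at the transition state of the propyl member, 0.91.

Where does the step end? For the two product pairs, the reaction energy in electronic energy between the separate, relaxed molecules of the two sides at ωB97M-V/def2-TZVP//B3LYP-D3(BJ)/def2-SVP in the gas phase for the propyl member, 15.4 kcal/mol, is higher than that for the isopropoxy member, 7.1 kcal/mol.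

And the barriers at the level of the geometries? The barrier in electronic energy above the reactant at its lowest located minimum at B3LYP-D3(BJ)/def2-SVP in the gas phase for the isopropoxy member, 20.2 kcal/mol, is lower than that for the propyl member, 28.5 kcal/mol.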